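On seeing `C=COCC(=C)CC#N` beside `C=C(CC#N)CCC=O`, the forecaster thought of a sigmatropic shift in an allyl vinyl ether. The labelled reaction is `N#CC[C:9]([CH2:4][O:6][CH:2]=[CH2:7])=[CH2:5]>>N#CC[C:9](=[CH2:4])[CH2:5][CH2:7][CH:2]=[O:6]`. Read off the drawing, O6 links the vinyl carbon C2 to the methylene carbon C4, and C9 bears the cyanomethyl group. C7-C5 forms and O6-C4 breaks. C2-O6 rises to a double bond and C4-C9 rises to a double bond. C7-C2 drops to a single bond and C9-C5 drops to a single bond. The product is an aldehyde with a new terminal alkene at C9 and C4.

How high should the barrier be? The forecaster reasoned that the boat arrangement would cost more than a chair arrangement of the same atoms. It thought that eclipsing and poorer overlap across the two changing bonds would be the source of that extra cost. The forecaster judged the cyanomethyl group on C9 to be remote from the bond-forming atoms, and it expected that group to move the barrier neither way to any extent worth counting. The barrier was therefore guessed from the parent rearrangement in its chair form, with a surcharge for the boat added on.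

How long should the two changing bonds be at the saddle point? The forecaster pictured a somewhat dissociative transition state. It expected the carbon-oxygen bond to be moderately stretched, while the new carbon-carbon bond would still be long. It reasoned that boat geometries would be more open than chair ones, so the forming distance should lie on the long side.

Where should the transition state lie along the way? The forecaster argued that the release of energy on making a carbonyl group would pull the forming bond toward the reactant side. It thought that the stretching of the carbon-oxygen bond would weigh against this, so its guess was a central transition state.

Now the geometry. In the calculation the reacting atoms C2, O6, C4, C9, C5 and C7 form a ring of six atoms in a boat shape, and the saddle point has a single imaginary frequency of 453i cm-1. The forming bond comes out with C7-C5 measuring 2.37 Å at the transition state. On this distance, the forecast of 2.30 Å for C7-C5 is 0.07 Å shorter than the calculated value and counts as a hit.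

The breaking bond starts with O6-C4 measuring 1.42 Å at the reactant end of the path. The optimised saddle point shows O6-C4 measuring 1.93 Å at the transition state. The forecast of 1.92 Å for O6-C4 is 0.01 Å shorter than the calculated value and counts as a hit.

What does the climb cost? For the energies, the level is ωB97M-V/def2-TZVP//B3LYP-D3(BJ)/def2-SVP in the gas phase and the energies are given in electronic energy, unless something else is named; a barrier is counted from the reactant at its lowest located minimum. With different functionals on one set of geometries, keeping the structures of the saddle point and of the minima on both sides as B3LYP-D3(BJ)/def2-SVP gave them, the barrier in electronic energy above the reactant at its lowest located minimum in the gas phase is 31.9 kcal/mol at B3LYP-D3(BJ)/def2-SVP, 33.4 kcal/mol at B3LYP/6-31G(d), 38.4 kcal/mol at M06-2X/def2-TZVP, 38.7 kcal/mol at ωB97X-D/def2-SVP and 37.2 kcal/mol at ωB97M-V/def2-TZVP. As to the height, the blind forecast of 37.0 kcal/mol for the barrier in electronic energy above the reactant at its lowest located minimum at ωB97M-V/def2-TZVP//B3LYP-D3(BJ)/def2-SVP in the gas phase lies 0.2 kcal/mol under the calculated value and counts as a hit.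

The energy of the whole step is a reaction energy in electronic energy between the separate, relaxed molecules of the two sides at ωB97M-V/def2-TZVP//B3LYP-D3(BJ)/def2-SVP in the gas phase that comes to -16.8 kcal/mol.

How far have the bonds come at the top? A convention is needed here: bond orders are Wiberg bond orders in the IAO basis and charges are IAO charges, at B3LYP-D3(BJ)/def2-SVP. The saddle point carries a C7-C5 bond order of 0.31 at the transition state and an O6-C4 bond order of 0.43. Counted as progress, C7-C5 has made 32% of its change in bond order, and O6-C4 has made 55% of its change in bond order. The other bonds around the ring show a C2-O6 bond order of 1.40, a C4-C9 bond order of 1.37 and a C7-C2 bond order of 1.52, and the remaining one has a C9-C5 bond order of 1.51. For the pair of forming and breaking bonds, on average the two forming and breaking bonds stand at 43% of their change in bond order. Concerning the place of the saddle point on the way, the blind forecast that the transition state would be central holds: the transition state is central.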